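`C[Si](C)(C)[C@H:1]1[CH:2]=[C:3](C(F)(F)F)[O:6]1>>C[Si](C)(C)/[CH:1]=[CH:2]/[C:3](C(F)(F)F)=[O:6]`

`N#Cc1ccc([C@H:1]2[CH:2]=[C:3](C(F)(F)F)[O:6]2)cc1>>N#Cc1ccc(/[CH:1]=[CH:2]/[C:3](C(F)(F)F)=[O:6])cc1`

Taken from left to right as drawn, the one reaction is a four-electron ring opening of a 2H-oxete and so is the other.

In the trimethylsilyl member and the 4-cyanophenyl member alike, the left-hand side is a four-membered ring of three carbons and one oxygen. Around the ring the atoms run C1, C2, C3, O6 and back to C1; C2 and C3 share a double bond, and C3 carries the trifluoromethyl group. On the right-hand side of each, the four-membered ring is gone and an open chain stands in its place: a trifluoromethyl ketone with a trans carbon-carbon double bond beside the carbonyl. Reading across the arrow, the O6-C1 bond breaks. O6-C3 rises to a double bond, the carbonyl of the ketone. C2-C1 rises to a double bond as well, and C3-C2 drops to a single bond. The one group changed from member to member stands on C1. In the trimethylsilyl member it is a silicon bearing three methyl groups, and that silicon is bonded straight to C1. In the 4-cyanophenyl member it is a benzene ring bonded to C1 through one ring carbon, with the cyano group on the ring carbon opposite, away from the atoms whose bonds change. On the left-hand side, C1 is a ring atom and one end of the O6-C1 bond. On the right-hand side the group stands on C1 at the end of the chain, on the C2-C1 double bond, with C2 between C1 and the carbonyl carbon C3.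

Which member has the lower, that is the more negative, reaction energy is said only for differences above 1.0 kcal/mol; for both members the reaction energy is taken between the reactant and the product, each at its lowest located minimum, right-hand side less left-hand side; the four numbers rest on the structures optimised at B3LYP-D3(BJ)/def2-SVP; gas phase and electronic energy are common to the four reaction energies.

At M06-2X/def2-TZVP the reaction energy of the trimethylsilyl member is -24.7 kcal/mol and that of the 4-cyanophenyl member -27.3 kcal/mol; the two differ by 2.6 kcal/mol, with the 4-cyanophenyl member the lower.

Taken at ωB97M-V/def2-TZVP, the reaction energy is -25.1 kcal/mol in the trimethylsilyl member's case and -26.8 kcal/mol in the 4-cyanophenyl member's; the 4-cyanophenyl member's reaction energy is the lower of the two, by 1.7 kcal/mol.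

Run the 4-cyanophenyl member's reaction forwards and the trimethylsilyl member's backwards, on paper: the energy of that exchange is the 4-cyanophenyl member's reaction energy less the trimethylsilyl member's.

Between M06-2X/def2-TZVP and ωB97M-V/def2-TZVP the shifts in reaction energy are -0.4 kcal/mol for the trimethylsilyl member, +0.5 kcal/mol for the 4-cyanophenyl member; the difference reads -2.6 kcal/mol at M06-2X/def2-TZVP and -1.7 kcal/mol at ωB97M-V/def2-TZVP and so changes by 0.9 kcal/mol.

The count for this class covers 368 pairs built from 264 reactions: the median sizes are 0.3 kcal/mol for the shift of a reaction energy and 0.4 kcal/mol for the change of a difference; in eight pairs out of ten the change stays at 0.8 kcal/mol or less; for the 296 pairs that can be ranked at M06-2X/def2-TZVP, the ranking at ωB97M-V/def2-TZVP is the same in 280, reversed in none and too close to call in 16; this pair was itself counted.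

If the pair is a new one of this class, the difference at M06-2X/def2-TZVP serves as the estimate at ωB97M-V/def2-TZVP, to within 0.8 kcal/mol eight times out of ten; the lower member stays the lower in 280 of 296 pairs that can be ranked; for a single reaction energy the median shift, 0.3 kcal/mol, is not above the 0.4 kcal/mol by which a difference changes; the 0.8 kcal/mol reflects how the differences scatter, not how accurate either level is.

Held against that rule, this pair's difference changes by 0.9 kcal/mol, outside the rule's 0.8 kcal/mol; at M06-2X/def2-TZVP as at ωB97M-V/def2-TZVP, the lower reaction energy belongs to the 4-cyanophenyl member.

How often such an estimate holds was counted on some computed cases of the class; for further cases it may hold less often.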